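`[CH:1]#[N+:7][NH-:2].CO/[CH:5]=[CH:4]/C`

Hydrogen alone sits on C1 and on N2 of the chain of C1, N7 and N2 in `[CH:1]#[N+:7][NH-:2]`, while in `CO/[CH:5]=[CH:4]/C` a methoxy group stands on C5 and a methyl group on C4, drawn trans across the double bond; the product is `CO[C@H:5]1[NH:2][N:7]=[CH:1][C@@H:4]1C`. The step drawn here, read from left to right, is a 1,3-dipolar cycloaddition of a nitrile imine to an alkene. In the nitrile imine, C1 is drawn triple-bonded to N7, which bears a formal positive charge, and N2 bears a formal negative charge. Both charges are absent from the product as drawn. Two bonds form: C1-C4 joins the terminal carbon to the methyl-bearing alkene carbon, and N2-C5 joins the terminal nitrogen to the methoxy-bearing one. C4-C5 drops to a single bond, and C1-N7 is drawn double in the product. These links close a five-membered ring in which N7 and N2 are neighbours. C4 and C5 are drawn as stereocentres in the product. The zero of every barrier is the separated molecules; the structures are the gas-phase ones throughout, and a solvent model is laid on them in single-point calculations; every barrier here is an electronic energy at B3LYP-D3(BJ)/def2-SVP. This step's barrier stands at 6.6 kcal/mol in the gas phase and at 9.1 kcal/mol in a conductor-like polarizable continuum model of acetonitrile: a change of +2.5 kcal/mol. Among the steps counted for the class, 217 in all, the same change of medium shifts the barrier by +2.2 kcal/mol in the median, and by +1.4 kcal/mol to +3.0 kcal/mol in eight of ten; this step, itself counted, lies within that span. As for a further step of this class, the barrier in the conductor-like model of acetonitrile is estimated as the one in the gas phase plus 2.2 kcal/mol; the margin that goes with the estimate is 0.8 kcal/mol, the span's greatest distance from the median; such a margin leaves the continuum model's own error aside. Worked through for this step, 6.6 kcal/mol plus 2.2 kcal/mol equals 8.8 kcal/mol; the barrier computed in the conductor-like model of acetonitrile is 9.1 kcal/mol, a distance of 0.3 kcal/mol, inside the margin; with nothing added the gap would be 2.5 kcal/mol.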